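Look at the step as drawn, class, and start with what sits on the reacting atoms: `[CH:5]#[N+:6][CH2-:7].COC(=O)[C:8]#[C:4]C>>COC(=O)[C:8]1=[C:4](C)[CH:5]=[N:6][CH2:7]1`. The step drawn here, read from left to right, is a 1,3-dipolar cycloaddition of a nitrile ylide to an alkyne. In the left-hand molecule, C5 carries one hydrogen and is triple-bonded to N6, the atom with the formal positive charge. C7, on the other side of N6, is a methylene end with the formal negative charge. What about the alkyne? C8 bears the ester group, and C4 bears a methyl group. Two bonds form, C5-C4 and C7-C8. Now walk round the product, `COC(=O)[C:8]1=[C:4](C)[CH:5]=[N:6][CH2:7]1`: C8, C4, C5, N6, C7 and back to C8, a ring of five atoms.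

Where was the geometry found? The saddle point and the minima on both sides were optimised at B3LYP-D3(BJ)/def2-SVP, and every other level you meet today is a single point on those geometries. That leaves three open questions for you. How high is the barrier? How far does that number differ from level to level? And what energy lies between the two sides of the step?

Before any number, here is the convention: unless something else is named, an energy here is an electronic energy at B3LYP-D3(BJ)/def2-SVP in the gas phase and a barrier is counted from the separated molecules. Going from the separated molecules to the saddle point, the calculation arrives at a barrier that comes to 3.0 kcal/mol above the separated molecules, in electronic energy at B3LYP-D3(BJ)/def2-SVP in the gas phase. Now take the other levels one at a time, on those same geometries. The next single point gives a barrier that comes to 7.6 kcal/mol above the separated molecules, in electronic energy at B3LYP/6-31G(d)//B3LYP-D3(BJ)/def2-SVP in the gas phase. Then comes a barrier that comes to 4.4 kcal/mol above the separated molecules, in electronic energy at M06-2X/6-311+G(d,p)//B3LYP-D3(BJ)/def2-SVP in the gas phase. The last single point gives a barrier that comes to 1.9 kcal/mol above the separated molecules, in electronic energy at PBE0-D3(BJ)/def2-SVP//B3LYP-D3(BJ)/def2-SVP in the gas phase, and beside it stands a barrier that comes to 9.6 kcal/mol above the complex of the two partners, in electronic energy at PBE0-D3(BJ)/def2-SVP//B3LYP-D3(BJ)/def2-SVP in the gas phase. Keep basis-set superposition in mind: with a double-zeta basis, partners that sit close use each other's basis functions, so the complex and the saddle point both come out a few kcal/mol too low relative to the separated molecules.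

Now the other end of the step. What do you get for the two sides, with the ring closed on the right? The starting value is a reaction energy that comes to -96.6 kcal/mol between the separate, relaxed molecules of the two sides, in electronic energy at B3LYP-D3(BJ)/def2-SVP in the gas phase. Take the single points in the same sequence as before. The next one gives a reaction energy that comes to -93.4 kcal/mol between the separate, relaxed molecules of the two sides, in electronic energy at B3LYP/6-31G(d)//B3LYP-D3(BJ)/def2-SVP in the gas phase. After it comes a reaction energy that comes to -97.2 kcal/mol between the separate, relaxed molecules of the two sides, in electronic energy at M06-2X/6-311+G(d,p)//B3LYP-D3(BJ)/def2-SVP in the gas phase. The last one gives a reaction energy that comes to -107.2 kcal/mol between the separate, relaxed molecules of the two sides, in electronic energy at PBE0-D3(BJ)/def2-SVP//B3LYP-D3(BJ)/def2-SVP in the gas phase.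

Back to the barrier, then, and to the question of how far each single point stands from the level of the geometry. Take them in the same sequence again. For the first of them, in electronic energy in the gas phase, the change from B3LYP-D3(BJ)/def2-SVP to B3LYP/6-31G(d)//B3LYP-D3(BJ)/def2-SVP raises the barrier, counted from the separated molecules, by 4.6 kcal/mol. For the second, in electronic energy in the gas phase, the change from B3LYP-D3(BJ)/def2-SVP to M06-2X/6-311+G(d,p)//B3LYP-D3(BJ)/def2-SVP raises the barrier, counted from the separated molecules, by 1.4 kcal/mol.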